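What sits on the reacting atoms of `C[C:4]([O:9][C@H:8](c1ccccc1)[CH:3]=[CH2:1])=[NH:7]>>C[C:4](=[O:9])[NH:7][CH2:1]/[CH:3]=[CH:8]\c1ccccc1`? C8 carries the phenyl group and is bonded to O9. C3 stands next to C8 and is doubly bonded to the methylene end C1. C4 carries a methyl group, is singly bonded to O9 and is doubly bonded to N7, and N7 carries one hydrogen.

Which bonds have to change? N7-C1 forms and O9-C8 breaks. C4-O9 and C8-C3 each rise to a double bond; N7-C4 and C3-C1 each drop to a single bond. The reacting atoms form a ring of six atoms at the transition state, and its shape is a chair. The step drawn here, read from left to right, is a [3,3]-sigmatropic rearrangement of an allylic imidate to an amide (the Overman type).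

What could be expected from the drawing alone? The forecaster reasoned that C8 would take on partial carbocation character as O9-C8 breaks. It expected the phenyl ring to stabilise that character and lower the barrier. The forecaster judged N7 a reasonably good nucleophile toward C1. For the whole step, the forecaster argued that an amide carbonyl would be far more stable than the imine-type bond of the reactant. It expected the new C8-C3 double bond to gain from conjugation with the phenyl ring. Both effects should push the reaction downhill.

Before any number can mean something, its terms must be fixed: unless something else is named, an energy here is an electronic energy at ωB97M-V/def2-TZVP on geometries from B3LYP-D3(BJ)/def2-SVP in the gas phase and a barrier is counted from the reactant at its lowest located minimum. How high, then, is the saddle point? The calculation gives a 40.6 kcal/mol barrier at ωB97M-V/def2-TZVP//B3LYP-D3(BJ)/def2-SVP in the gas phase, in electronic energy, above the reactant at its lowest located minimum. The blind forecast of 26.0 kcal/mol for the barrier in electronic energy above the reactant at its lowest located minimum at ωB97M-V/def2-TZVP//B3LYP-D3(BJ)/def2-SVP in the gas phase came out 14.6 kcal/mol too low.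

Is a bare electronic energy the right quantity to quote? The next kind of energy brings a 39.7 kcal/mol barrier at ωB97M-V/def2-TZVP//B3LYP-D3(BJ)/def2-SVP in the gas phase, in electronic energy with zero-point energy, above the reactant at its lowest located minimum. After that comes a 39.2 kcal/mol barrier at ωB97M-V/def2-TZVP//B3LYP-D3(BJ)/def2-SVP in the gas phase, in enthalpy, above the reactant at its lowest located minimum. And what of free energy? Its first form is a 41.4 kcal/mol barrier at ωB97M-V/def2-TZVP//B3LYP-D3(BJ)/def2-SVP in the gas phase, in free energy (harmonic, 1 atm), above the reactant at its lowest located minimum. The treatment of low modes is a further choice, and with it comes a 40.7 kcal/mol barrier at ωB97M-V/def2-TZVP//B3LYP-D3(BJ)/def2-SVP in the gas phase, in free energy (low modes after Grimme, 1 atm), above the reactant at its lowest located minimum.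

A standard state for a dissolved substance is the fixed concentration to which its free energy refers, where a gas has a fixed pressure. What does that choice do here? At that standard state the calculation returns a 41.4 kcal/mol barrier at ωB97M-V/def2-TZVP//B3LYP-D3(BJ)/def2-SVP in the gas phase, in free energy (harmonic, 1 M), above the reactant at its lowest located minimum. The low-mode form comes to a 40.7 kcal/mol barrier at ωB97M-V/def2-TZVP//B3LYP-D3(BJ)/def2-SVP in the gas phase, in free energy (low modes after Grimme, 1 M), above the reactant at its lowest located minimum.

One question remains about the zero. Every barrier so far starts at the reactant's lowest minimum. The path has a reactant end with a minimum of its own, a starting point in its own right. Counted from it, the climb comes out as a 28.6 kcal/mol barrier at ωB97M-V/def2-TZVP//B3LYP-D3(BJ)/def2-SVP in the gas phase, in electronic energy, above the minimum at the reactant end of the path.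

Where does the step lead?

The step has a reaction energy of -17.0 kcal/mol at ωB97M-V/def2-TZVP//B3LYP-D3(BJ)/def2-SVP in the gas phase, in electronic energy, between the reactant and the product, each at its lowest located minimum. The blind forecast of -20.0 kcal/mol for the reaction energy in electronic energy between the reactant and the product, each at its lowest located minimum at ωB97M-V/def2-TZVP//B3LYP-D3(BJ)/def2-SVP in the gas phase came out 3.0 kcal/mol too low. The path has a reaction energy of -29.0 kcal/mol at ωB97M-V/def2-TZVP//B3LYP-D3(BJ)/def2-SVP in the gas phase, in electronic energy, between the minima at the two ends of the path. The geometry level has a reaction energy of -32.2 kcal/mol at B3LYP-D3(BJ)/def2-SVP in the gas phase, in electronic energy, between the minima at the two ends of the path.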